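The forecaster had the two drawn structures, the list of bonds that change, the method and the note that the transition state is a boat. It had no energy, no length and no bond order from the calculation.

The starting material is `[CH2:4]=[CH:8][CH2:3][O:10][c:1]1[cH:6][cH:11][cH:7]cc1OC(F)(F)F`, an allyl ether of a benzene ring that carries a trifluoromethoxy group on the ring carbon next to C1. The product is `C=CC[C@@H]1C=CC=C(OC(F)(F)F)C1=O`, a ring ketone with the allyl group now on carbon. With labels the reaction is `FC(F)(F)Oc1c[cH:7][cH:11][cH:6][c:1]1[O:10][CH2:3][CH:8]=[CH2:4]>>FC(F)(F)OC1=C[CH:7]=[CH:11][C@@H:6]([CH2:4][CH:8]=[CH2:3])[C:1]1=[O:10]`. Reading the labels, the allyl chain is C3, C8 and C4, tied to the ring through O10. The bond O10-C3 breaks. The bond C6-C4 forms at the ring carbon beside C1 that bears only a hydrogen. In the drawing C1-O10 rises to a double bond, C3-C8 rises to a double bond, and C8-C4 drops to a single bond. Six of the labelled atoms, O10, C3, C8, C4, C6 and C1, make up the ring of the transition state, and the changes at C11 and C7 lie outside it.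

From these structures the forecaster reasoned that the allyl group would move from oxygen to carbon in a single pericyclic shift. It thought the trifluoromethoxy group would not stand in the way of the migration, since that group is on the other neighbour of C1. The forecaster judged that the pull of this group on the electrons should change the barrier only slightly. The main costs, in the forecaster's view, would be giving up the benzene ring's special stability and the extra price of a boat over a chair. The forecaster argued that these two costs would set the barrier, and it expected the boat to put the value above what a chair path would need.

On geometry, the forecaster expected the breaking carbon-oxygen bond to be stretched beyond its normal length at the top of the path. It expected the new carbon-carbon bond to be still long there, and it reasoned that breaking would run slightly in front of forming. The forecaster thought that breaking and forming would be roughly balanced, so it guessed a central transition state.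

Now to the computed geometry. The new bond comes with a C6-C4 distance of 2.27 Å at the transition state, on its way to a C6-C4 distance of 1.55 Å at the product end of the path. For this contact, the blind forecast of 2.25 Å for C6-C4 at the transition state is 0.02 Å shorter than the calculated value and counts as a hit. The ether bond starts with an O10-C3 distance of 1.43 Å at the reactant end of the path, and the optimised saddle point has an O10-C3 distance of 2.27 Å at the transition state. The forecast of 2.00 Å for O10-C3 is 0.27 Å shorter than the calculated value.

Lengths tell only part of how far each bond has come, and bond orders add to it; the bond orders are of Wiberg's kind, in the IAO basis and the charges are IAO charges. The saddle point carries a C6-C4 bond order of 0.35 at the transition state and an O10-C3 bond order of 0.21. In terms of progress, C6-C4 has made 36% of its change in bond order, while O10-C3 has made 77% of its change in bond order. By this measure, breaking runs further ahead of forming than the forecaster expected when it guessed a rough balance. Around the rest of the six-membered arrangement the analysis finds a C1-O10 bond order of 1.50, a C3-C8 bond order of 1.57 and a C8-C4 bond order of 1.41. Outside it there is a C11-C7 bond order of 1.57. The oxygen carries -0.36 e on O10 at the reactant end of the path and -0.46 e on O10 at the transition state. As a single figure for the two main bonds, on average the two forming and breaking bonds stand at 57% of their change in bond order. On where the saddle point lies along the path, the blind forecast that the transition state would be central holds: the saddle point is central.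

That leaves the height of the climb. For the energies, what follows is free energy (low modes after Grimme, 1 atm) at B3LYP-D3(BJ)/def2-SVP in the gas phase wherever nothing else is named, with each barrier counted from the reactant at its lowest located minimum. The dienone side comes with an 11.7 kcal/mol reaction energy in free energy (low modes after Grimme, 1 atm) between the separate, relaxed molecules of the two sides at B3LYP-D3(BJ)/def2-SVP in the gas phase. The boat transition state stands at a 36.5 kcal/mol barrier in free energy (low modes after Grimme, 1 atm) above the reactant at its lowest located minimum at B3LYP-D3(BJ)/def2-SVP in the gas phase. Against that figure, the blind forecast of 37.0 kcal/mol for the barrier in free energy (low modes after Grimme, 1 atm) above the reactant at its lowest located minimum at B3LYP-D3(BJ)/def2-SVP in the gas phase lies 0.5 kcal/mol over the calculated value and counts as a hit.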